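The bonds to be made and broken carry their atom labels in `[H]/N=[C:1](/[N:8](C)[C:7](C)=O)[CH:6](C)C>>C[C:7](=O)[CH:6](C)C.C[N:8]=[C:1]=N`.

This step is classed by the bonds that change in it: a carbon-carbon bond forms, a carbon-carbon bond breaks, a carbon-nitrogen bond breaks and a carbon-nitrogen single bond becomes a double bond; the other members are steps that start from one molecule, taken from two public data sets and computed anew, that share this pattern.

Of a structure only the changing bonds, and which of them have an atom in common, decide on membership; 10 non-hydrogen atoms is the largest member's size.

C6-C7 is the new bond, and it joins two carbons that sit apart in the reactant, with C1 and N8 between them. C6-C1 breaks, and N8-C7 breaks. N8-C1 rises to a double bond.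

The starting material is a single open-chain molecule, an amidine with an acetyl group on one of its nitrogens. C1 is the amidine carbon, and it carries three partners: a doubly bonded nitrogen with its hydrogen, the singly bonded N8, and C6. C6 is the central carbon of an isopropyl group, so it bears one hydrogen and two methyl groups. N8 bears a methyl group as well as C1 and C7. C7 is the acetyl carbon, with a methyl group and a carbonyl oxygen, and N8-C7 is the amide bond of that acetyl group. None of the drawn structures has a formal charge.

At the saddle point the reacting atoms C1, C6, C7 and N8 form a ring of four atoms.

The one molecule ends up as two. One product is methyl isopropyl ketone, in which the carbonyl carbon C7 now bears C6. The other is a carbodiimide, in which C1 now bears two double bonds to nitrogen, and N8 keeps only its methyl group beside C1.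

Measured from the minimum at the reactant end of the path, the two barriers share one level, B3LYP-D3(BJ)/def2-SVP, which also gave geometries and harmonic frequencies; the gas counts as ideal, 1 atm, 298.15 K; in this class one molecule passes through the saddle point.

To reach a free energy of activation the electronic barrier is corrected for zero-point energy, for thermal enthalpy and, through minus the temperature times its change, for entropy.

This step's barrier: 86.9 kcal/mol in electronic energy, 83.5 kcal/mol in free energy; the correction is -3.4 kcal/mol.

151 of this class's steps give a median correction of -3.0 kcal/mol; their middle four fifths span -4.1 kcal/mol to -1.5 kcal/mol; the step told here lies inside that range.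

With only the electronic barrier of a further step in hand: take off 3.0 kcal/mol, keep 1.5 kcal/mol as margin; at least four of five counted steps lay inside.

Applied here the rule yields 83.9 kcal/mol, the calculation 83.5 kcal/mol; that leaves 0.4 kcal/mol, which is inside the margin.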